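`COC(=O)[C:7]1=[C:4](c2ccccc2F)[N:5](C)[C:9](=[O:2])[C:6]1=[O:8]>>COC(=O)[C:7](/[C:4](c1ccccc1F)=[N:5]/C)=[C:6]=[O:8].[C-:9]#[O+:2]`

`COC(=O)[C:7]1=[C:4](C(F)(F)F)[N:5](C)[C:9](=[O:2])[C:6]1=O>>COC(=O)[C:7](/[C:4](C(F)(F)F)=[N:5]/C)=[C:6]=O.[C-:9]#[O+:2]`

The two reactions drawn here belong to one class: read from left to right, each is a loss of carbon monoxide from a pyrrole-2,3-dione to an imidoylketene.

Both the 2-fluorophenyl member and the trifluoromethyl member start from a five-membered ring of one nitrogen and four carbons. Around this ring the atoms run C7, C4, N5, C9, C6 and back to C7. C7 and C4 share the ring's carbon-carbon double bond. C7 carries a methyl ester group and N5 a methyl group. C9 bears O2 as a carbonyl oxygen, and C6 bears a carbonyl oxygen of its own. In both members two bonds break, N5-C9 and C9-C6, and no new bond forms between atoms that were unbonded. C9 leaves the ring with O2 as carbon monoxide, and the remaining atoms form an open chain. In this chain N5-C4 rises to a double bond, C7-C4 drops to a single bond, and C6-C7 rises to a double bond; in the carbon monoxide, C9-O2 rises to a triple bond. The organic product of each member is an imidoylketene: C7, C6 and the oxygen on C6 make up the ketene unit, and C4 and N5 make up the imine unit. The one changed group stands on C4: a 2-fluorophenyl group in one member, with its fluorine on the ring carbon next to the point of attachment, and a trifluoromethyl group in the other. C4 lies in neither breaking bond and is bonded to N5, one end of the breaking N5-C9.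

One set of geometries, from the gas phase, serves both media; two barriers that lie 1.0 kcal/mol or less apart count as too close to call; electronic energy and the level B3LYP-D3(BJ)/def2-SVP hold for every barrier here; the two barriers have one kind of zero: the reactant at its lowest located minimum. The 2-fluorophenyl member's barrier stands at 45.4 kcal/mol and the trifluoromethyl member's at 43.3 kcal/mol in the gas phase: the trifluoromethyl member has the lower one, by 2.1 kcal/mol. The 2-fluorophenyl member comes to a barrier of 51.5 kcal/mol in a conductor-like polarizable continuum model of acetonitrile, the trifluoromethyl member to one of 47.0 kcal/mol, a gap of 4.5 kcal/mol with the trifluoromethyl member as the lower. Going from the gas phase to the conductor-like model of acetonitrile, the barrier of the 2-fluorophenyl member moves by +6.1 kcal/mol, that of the trifluoromethyl member by +3.7 kcal/mol; the gap, the trifluoromethyl member's barrier less the 2-fluorophenyl member's, goes from -2.1 kcal/mol to -4.5 kcal/mol: a move of 2.4 kcal/mol. For the 202 pairs counted in this class, which 139 reactions make up, by size, the median move is 5.0 kcal/mol for a barrier and 0.7 kcal/mol for a gap, and eight gaps of ten move by 1.6 kcal/mol or less; 139 of the pairs have a gap that is called in the gas phase: in the conductor-like model of acetonitrile the order is kept in 125 of these, turned round in none and too close to call in 14; this pair is one of those counted. If a further pair of this class is in question, what the gap is in the gas phase serves as the estimate in the conductor-like model of acetonitrile, and 1.6 kcal/mol is what eight of ten keep within; the barriers themselves move at least twice as far: 5.0 kcal/mol in the median against 0.7 kcal/mol; what is counted is how the change of medium carries through a pair, not the error of the continuum model. With 2.4 kcal/mol, the move of this pair's gap lies beyond the 1.6 kcal/mol that eight of ten keep; the pair's order holds: the trifluoromethyl member has the lower barrier in the gas phase and in the conductor-like model of acetonitrile.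

How often such an estimate holds was counted on some computed cases of the class; for further cases it may hold less often.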